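`C[CH:9]=[O:5].C[CH:3]=[N+:8]=[N-:1]`

Five atoms carry all the change in this step: N1, N8 and C3 of the diazo compound `C[CH:3]=[N+:8]=[N-:1]`, and C9 and O5 of the aldehyde `C[CH:9]=[O:5]`. At the saddle point these reacting atoms form a ring of five atoms. Read off the drawn structures, two new bonds close it: O5-N1 forms, joining the carbonyl oxygen to the terminal nitrogen, and C9-C3 forms, joining the carbonyl carbon to the diazo carbon. Inside the aldehyde, C9-O5 drops to a single bond. Inside the diazo compound, C3-N8 drops to a single bond as well. The product is `C[CH:9]1[O:5][N:1]=[N:8][CH:3]1C`, with a methyl group on C9 and another on C3.

The saddle point and the minima on both sides of it were optimised at B3LYP-D3(BJ)/def2-SVP in the gas phase. The other two levels are single points on those geometries. For someone who wants to quote a barrier for this addition, the practical questions are these. How high is the climb from the two free molecules? And what does the choice among these three levels do to the value?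

A word on bookkeeping comes before any energy: what follows is electronic energy at B3LYP-D3(BJ)/def2-SVP in the gas phase wherever nothing else is named, with each barrier counted from the separated molecules.

The shifts are told ahead of the barriers. With the same basis set kept, going from B3LYP-D3(BJ)/def2-SVP to B3LYP/def2-SVP//B3LYP-D3(BJ)/def2-SVP, in electronic energy in the gas phase, raises the barrier, counted from the separated molecules, by 5.0 kcal/mol. For the remaining level, going from B3LYP-D3(BJ)/def2-SVP to ωB97M-V/def2-TZVP//B3LYP-D3(BJ)/def2-SVP, in electronic energy in the gas phase, moves the barrier, counted from the separated molecules, by 0.3 kcal/mol, which counts as about the same.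

Now the barriers themselves. The optimisation's own level yields a 12.2 kcal/mol barrier in electronic energy above the separated molecules at B3LYP-D3(BJ)/def2-SVP in the gas phase. The single point that comes next has a 17.3 kcal/mol barrier in electronic energy above the separated molecules at B3LYP/def2-SVP//B3LYP-D3(BJ)/def2-SVP in the gas phase. The remaining single point puts the addition at a 12.5 kcal/mol barrier in electronic energy above the separated molecules at ωB97M-V/def2-TZVP//B3LYP-D3(BJ)/def2-SVP in the gas phase.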